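Which bonds have to be made and which have to be lost, by atom label, in the step `Br[c:4]1o[cH:9][cH:2][cH:8]1.c1csc([CH:1]=[O:3])c1>>Br[C@:4]12O[C@H:9]([CH:2]=[CH:8]1)[O:3][C@@H:1]2c1cccs1`? As drawn, from left to right, this step is a hetero-Diels-Alder reaction of a diene with a heterodienophile. The bonds to be made are C4-C1 and C9-O3, one carbon-carbon and one carbon-oxygen. On the left stand two molecules. The diene is a furan ring with bromine on C4, and C4 and C9 are the two ends of its diene unit, with C8 and C2 between them. The heterodienophile is an aldehyde on a thiophene ring, with C1 as the carbonyl carbon and O3 as the carbonyl oxygen. On the right stands one molecule, bridged and bicyclic. C4-C8 drops to a single bond, C2-C9 drops to a single bond, C8-C2 rises to a double bond, and C1-O3 drops to a single bond. No pair of bonded atoms comes apart. The new bonds close a six-membered ring of C4, C8, C2, C9, O3 and C1, and the furan oxygen is a one-atom bridge across it. C4 bears the bromine, C9 a hydrogen, and C1 a hydrogen and the thiophene ring. All three of these carbons are drawn with a defined configuration. Energies, geometries and harmonic frequencies alike come from B3LYP-D3(BJ)/def2-SVP, gas phase; throughout this class two molecules become one; both reaction energies are taken between the separate, relaxed molecules of the two sides, the reactant side's energy being taken off the product side's; each species counts as an ideal gas at 1 atm, 298.15 K. The correction of this step is +16.5 kcal/mol: its reaction energy is 8.0 kcal/mol in electronic energy and 24.5 kcal/mol in free energy. By itself the entropy term is +14.4 kcal/mol: of two molecules' translation and rotation only one molecule's is left in the product; the remaining +2.1 kcal/mol of the correction comes from zero-point energy and thermal enthalpy. Across all classes, over 22,021 computed steps in which two molecules become one (none larger than 28 non-hydrogen atoms), the correction has a median of +18.1 kcal/mol, and four in five lie between +16.1 kcal/mol and +19.7 kcal/mol; for a similar step of a class not counted here: add 18.1 kcal/mol to its electronic reaction energy; margin 2.0 kcal/mol. The margin is too narrow for some kinds of joining, though, whose correction is only about 15 kcal/mol. +18.7 kcal/mol is the median correction of 648 counted steps of this one class; four in five of them lie from +17.1 kcal/mol to +19.4 kcal/mol; this step lies under that range. The finer rule puts the reaction energy in free energy of a further step of the class at its electronic reaction energy plus 18.7 kcal/mol, margin 1.6 kcal/mol, that range's farthest reach from its median; both margins are on the correction between the two kinds of energy, neither on the level's own error. On this step, by the count of molecules alone, 8.0 kcal/mol plus 18.1 kcal/mol gives 26.1 kcal/mol, 1.6 kcal/mol from the computed 24.5 kcal/mol: inside the count's margin of 2.0 kcal/mol. Worked with the class's median, 8.0 kcal/mol plus 18.7 kcal/mol comes to 26.7 kcal/mol, 2.2 kcal/mol from the computed 24.5 kcal/mol, outside the class's margin of 1.6 kcal/mol; on this step the rule by the count of molecules is the closer of the two.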